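`C/[N+:1]([CH2-:5])=[CH:8]/C.CC(=O)O[CH:3]=[CH2:4]>>CC(=O)O[C@H:3]1[CH2:5][N:1](C)[C@H:8](C)[CH2:4]1`

`C/[N+:1]([CH2-:5])=[CH:8]/C.CO[CH:3]=[CH2:4]>>CO[C@@H:3]1[CH2:5][N:1](C)[C@@H:8](C)[CH2:4]1`

The two reactions shown share their class: either one, taken from left to right as drawn, is a 1,3-dipolar cycloaddition of an azomethine ylide to an alkene.

One group separates these two reactions: the acetoxy member has an acetoxy group on C3 where the methoxy member has a methoxy group. On the left-hand side of each stand two molecules. One is the azomethine ylide, identical in both: N1 carries a methyl group and a formal positive charge, C5 is a methylene end with a formal negative charge, and N1 is double-bonded to C8, which carries a methyl group. The other is the alkene, with C3 double-bonded to the terminal carbon C4. On the right-hand side of each stands a single molecule, a saturated five-membered ring with one nitrogen, made up of N1, C5, C3, C4 and C8, and the formal charges are gone. The right-hand side has two bonds that the left-hand side lacks: C8-C4 forms and C5-C3 forms. C8-N1 drops to a single bond, and C4-C3 drops to a single bond. On both sides the changed group is bound through its oxygen directly to C3, an alkene carbon on the left and a ring carbon on the right, and C3 is itself one of the atoms whose bonds change.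

One definition serves both members: right-hand side less left-hand side, taken between the separate, relaxed molecules of the two sides; the four reaction energies are electronic energies, computed at B3LYP-D3(BJ)/def2-SVP; reactants and products keep their gas-phase structures, and the solvent model is applied to these in a single-point calculation; lower means more negative or less positive, and a lower member is named only where the two differ by more than 1.0 kcal/mol. In the gas phase the reaction energy of the acetoxy member is -68.0 kcal/mol and that of the methoxy member -62.7 kcal/mol: a difference of 5.3 kcal/mol, and the acetoxy member lies lower. The reaction energies in a conductor-like polarizable continuum model of acetonitrile are -66.1 kcal/mol (the acetoxy member) and -60.5 kcal/mol (the methoxy member); the two differ by 5.6 kcal/mol, with the acetoxy member the lower. Subtracting the acetoxy member's reaction energy from the methoxy member's gives the energy of a formal exchange: the methoxy member's reaction forwards, the acetoxy member's backwards. Between the gas phase and the conductor-like model of acetonitrile the shifts in reaction energy are +1.9 kcal/mol for the acetoxy member, +2.2 kcal/mol for the methoxy member; that takes the difference from +5.3 kcal/mol to +5.6 kcal/mol: a change of 0.3 kcal/mol. The count for this class covers 381 pairs built from 354 reactions: the median shift of a reaction energy is 4.3 kcal/mol in size, the median change of a difference 0.5 kcal/mol; eight in ten differences change by 1.0 kcal/mol or less; 298 pairs can be ranked in the gas phase, and in the conductor-like model of acetonitrile the ranking is unchanged in 280, reversed in none and lost, as too close, in 18; this pair was itself counted. If the pair is a new one of this class, the difference in the conductor-like model of acetonitrile can be put equal to the one in the gas phase, a rule that is off by 1.0 kcal/mol or less eight times out of ten; in 280 of the 298 ranked pairs the lower member stays the same; one reaction energy alone shifts by 4.3 kcal/mol in the median, at least double the 0.5 kcal/mol of a difference; the 1.0 kcal/mol reflects how the differences scatter, not how accurate the continuum model is. For this pair the rule is off by 0.3 kcal/mol, a miss within the 1.0 kcal/mol that covers eight pairs in ten; in the gas phase as in the conductor-like model of acetonitrile, the lower reaction energy belongs to the acetoxy member.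

How often such an estimate holds was counted on some computed cases of the class; for further cases it may hold less often.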